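How high is the barrier when `C[NH:1]O` and `C=[CH:2][C:5](N)=O` trade partners, and what does the transition state look like?

On seeing the two structures, the forecaster pictured an exchange across four centres. Let us name the players before following that thought. Partner A is `C[NH:1]O`, which bears N1 and H1, and partner B is `C=[CH:2][C:5](N)=O`, which bears C2 and C5. N1 carries a methyl group, a hydroxyl group and H1. C5 carries the carbonyl oxygen, an amino group and C2, and C2 belongs to a vinyl group. Two bonds form and two break: N1-C5 forms and H1-C2 forms, while N1-H1 breaks and C5-C2 breaks. The products are `CN(O)C(N)=O` and `C=C`, and at the transition state the reacting atoms form a ring of four atoms.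

Now follow the forecaster. It reasoned that breaking a carbon-carbon single bond inside a cycle of four atoms would be the costly part of the step. The forecaster judged that the orbitals of C5-C2 would be poorly aligned for the exchange. It expected the lone pair on N1 to attack the carbonyl carbon C5. The forecaster reasoned that the oxygen and the amino group would ease the negative character at C5, a premise that is probably mistaken, since this carbonyl carbon is electron-poor and the amino group is mainly a π donor to it. The bonds traded on each side were thought by the forecaster to roughly balance, and that balance should place the transition state centrally. It expected N1-H1 to be clearly stretched but still intact, and it expected N1-C5 to stand at a forming, partly bonded distance.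

Now to the calculation, beginning with the two partners before they meet. It places the HOMO of partner A at -6.4 eV at B3LYP-D3(BJ)/def2-SVP and the LUMO of partner B at -1.0 eV at B3LYP-D3(BJ)/def2-SVP. Pairing the orbitals across, the gap from the HOMO of partner A to the LUMO of partner B at B3LYP-D3(BJ)/def2-SVP, 5.3 eV, is smaller than the gap from the HOMO of partner B to the LUMO of partner A at B3LYP-D3(BJ)/def2-SVP, 8.5 eV.

Next, the height of the climb, with a word on the convention: energies are given in electronic energy at ωB97M-V/def2-TZVP//B3LYP-D3(BJ)/def2-SVP in the gas phase, unless something else is named, and a barrier is counted from the complex of the two partners. With the saddle point and the minima on both sides kept as optimised at B3LYP-D3(BJ)/def2-SVP, the barrier in electronic energy above the complex of the two partners in the gas phase comes to 71.2 kcal/mol at B3LYP-D3(BJ)/def2-SVP, 74.9 kcal/mol at M06-2X/def2-TZVP and 75.1 kcal/mol at ωB97M-V/def2-TZVP. The blind forecast of 55.0 kcal/mol for the barrier in electronic energy above the complex of the two partners at ωB97M-V/def2-TZVP//B3LYP-D3(BJ)/def2-SVP in the gas phase came out 20.1 kcal/mol too low. For the exchange from end to end, the calculation gives a reaction energy in electronic energy between the minima at the two ends of the path at ωB97M-V/def2-TZVP//B3LYP-D3(BJ)/def2-SVP in the gas phase that comes to 0.8 kcal/mol.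

Let us look at the ring itself. The path carries the bond that partner A gives up from N1-H1 at 1.02 Å at the reactant end of the path to N1-H1 at 1.21 Å at the transition state. The forecast of 1.30 Å for N1-H1 came out 0.09 Å too long, which counts as a hit. Two points of the path frame the forming bond on nitrogen, N1-C5 at 1.38 Å at the product end of the path and N1-C5 at 1.60 Å at the transition state. The forecast of 1.95 Å for N1-C5 came out 0.35 Å too long. The other two sides of the ring appear in the optimised structure as H1-C2 at 1.51 Å and C5-C2 at 2.17 Å.

Lengths tell part of the story, and bond orders tell the rest. The bond orders are of Wiberg's kind, in the IAO basis and the charges are IAO charges, at B3LYP-D3(BJ)/def2-SVP. The bond order of N1-C5 at the transition state, 0.75, is larger than that of H1-C2, 0.32, and the bond order of N1-H1 at the transition state, 0.51, is larger than that of C5-C2, 0.32. Along the path the bonds change in one stage, and along the path N1-H1 and H1-C2 change together. Along the path N1-H1 lags behind N1-C5.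

How far has each bond come? N1-C5 stands at 66% of its change in bond order at the transition state, and C5-C2 stands at 69% of its change in bond order. N1-H1 stands at 44% of its change in bond order, and H1-C2 stands at 33% of its change in bond order. The four forming and breaking bonds have made 53% of their change in bond order on average. On the look of the transition state, the blind forecast that the transition state would be central holds: the transition state is central.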